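In `C[C:8]#[N+:9][CH2-:4].C[C:6]([N+](=O)[O-])=[CH2:2]>>C[C:8]1=[N:9][CH2:4][C@@:6](C)([N+](=O)[O-])[CH2:2]1` a methyl group sits on C8, a methyl group and the nitro group share C6, and C4 and C2 are methylene ends with two hydrogens each. The step drawn here, read from left to right, is a 1,3-dipolar cycloaddition of a nitrile ylide to an alkene.

What is each molecule? The ylide `[CH2-:4][N+:9]#[C:8]C` is an open chain that runs from the methyl group through C8 and N9 to C4, with a carbon-nitrogen triple bond in its middle. As drawn, N9 carries a formal positive charge and C4 a formal negative charge. The alkene `[CH2:2]=[C:6](C)[N+](=O)[O-]` has its double bond between C2 and C6. Its nitro group stands on C6 and has formal charges of its own, positive on the nitro nitrogen and negative on one oxygen.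

Which bonds change? Two bonds form, each between a carbon of the ylide and a carbon of the alkene. C8-C2 forms and links the methyl-bearing carbon of the ylide to the methylene end of the alkene. C4-C6 forms and links the methylene end of the ylide to the alkene carbon with the nitro group. C2-C6 drops to a single bond. No bond breaks.

What is new in the product `C[C:8]1=[N:9][CH2:4][C@@:6](C)([N+](=O)[O-])[CH2:2]1`? The two new bonds close a five-membered ring of C8, N9, C4, C6 and C2. The ring holds one carbon-nitrogen double bond, in place of the triple bond of the ylide, and N9 and C4 carry no formal charge. C6 is now a stereocentre, drawn in one configuration, and bears its methyl group, its nitro group, C2 and C4.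

Barriers from the complex of the two partners, in electronic energy, in the gas phase, on geometries optimised at B3LYP-D3(BJ)/def2-SVP. Counted from the separated molecules this step's barrier at B3LYP/def2-SVP is 1.6 kcal/mol: the two first bind to a complex 1.7 kcal/mol below them, and it is from that complex that the climb to the saddle point starts; so the barriers here count from it. One caution: in a basis of this size each partner borrows the other's basis functions once the two are close, which lowers the complex and the transition state by a few kcal/mol against the separated molecules (basis-set superposition).

3.3 kcal/mol at B3LYP/def2-SVP, 1.7 kcal/mol at B3LYP-D3(BJ)/def2-SVP: this step's barrier moves by -1.6 kcal/mol between the two. Of its class 193 steps are computed alike: for them that move has a median of -2.3 kcal/mol, and eight of ten lie between -3.2 kcal/mol and -1.1 kcal/mol: this step lies inside that span. What to allow for on a next step of this class computed alike: 1.2 kcal/mol around the barrier at B3LYP/def2-SVP with the class's median added, as in eight of ten or more of these steps. This step's own sum, 1.0 kcal/mol, misses its barrier at B3LYP-D3(BJ)/def2-SVP by 0.7 kcal/mol: within the allowance; with nothing added the two barriers lie 1.6 kcal/mol apart; this step is one of the 193 steps counted.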